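`C[CH:1]([N:7]=O)[CH:4](N)[CH3:5]`

Question: what does replacing the hydrogen on C1 by a methyl group do to the barrier of this fragmentation, and what does each transition state look like?

Start with the structures as drawn. In the hydrogen member, `C[CH:1]([N:7]=O)[CH:4](N)[CH3:5]`, C1 carries the nitroso nitrogen N7, one methyl group and one hydrogen. Its neighbour C4 carries the amino group and the methyl carbon C5. In the methyl member, `C[C:1](C)([N:7]=O)[CH:4](N)[CH3:5]`, the hydrogen on C1 is replaced by another methyl group, and nothing else is altered. The change sits directly on a reacting atom. In the step itself C1-N7 breaks, C4-C5 breaks and C5-N7 forms. The products are an enamine, `C/[CH:1]=[CH:4]/N` or `C[C:1](C)=[CH:4]N`, and the nitroso compound `[CH3:5][N:7]=O`. The reacting atoms C1, C4, C5 and N7 form a ring of four atoms at the transition state.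

From the structures alone, the forecaster reasoned that C1 would become electron-deficient and radical-like as its bond to nitrogen stretches. An added alkyl group should stabilise that character. The forecaster argued that the emerging double bond would carry one substituent more with the added methyl group, and that the transition state should already feel part of this. It also expected a gain from the flattening of the fully substituted carbon on the way up. The forecaster therefore expected the methyl member to have the lower barrier, by a small margin.

For the energies, what follows is electronic energy at ωB97M-V/def2-TZVP on geometries from B3LYP-D3(BJ)/def2-SVP in the gas phase wherever nothing else is named, with each barrier counted from the minimum at the reactant end of the path. On the direction of the effect, the blind forecast that the methyl member would have the lower barrier holds: the barrier in electronic energy above the minimum at the reactant end of the path at ωB97M-V/def2-TZVP//B3LYP-D3(BJ)/def2-SVP in the gas phase for the hydrogen member, 66.4 kcal/mol, is higher than that for the methyl member, 64.7 kcal/mol. The barrier in electronic energy above the minimum at the reactant end of the path at ωB97M-V/def2-TZVP//B3LYP-D3(BJ)/def2-SVP in the gas phase of the methyl member lies 1.7 kcal/mol below that of the hydrogen member. Concerning the size of that difference, the blind forecast of 2.5 kcal/mol for the gap by which the methyl member would lie below the other, both barriers taken in electronic energy above the minimum at the reactant end of the path at ωB97M-V/def2-TZVP//B3LYP-D3(BJ)/def2-SVP in the gas phase, came out 0.8 kcal/mol too large, which counts as a hit.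

Now the transition states, where by bond order is meant the Wiberg bond order in the IAO basis, at B3LYP-D3(BJ)/def2-SVP. The substituent stands on C1. The bond to ask about next is C1-N7. In the calculation, C5-N7 is further along than C1-N7 at the transition state of the hydrogen member, and at the transition state of the hydrogen member, C1-N7 is less advanced than C4-C5. Turning to the other structure, at the transition state of the methyl member, C5-N7 is further along than C1-N7, and at the transition state of the methyl member, C4-C5 is further along than C1-N7. As to its place along the path, the transition state is central in both members. Set side by side, the two members are about the same in the mean share of their change in bond order that the three forming and breaking bonds have made, the share of its change in bond order that C5-N7 has made, the share of its change in bond order that C4-C5 has made, the share of its change in bond order that C1-N7 has made and the synchronicity, all at the transition state. At the end of the step, the reaction energy in electronic energy between the minima at the two ends of the path at ωB97M-V/def2-TZVP//B3LYP-D3(BJ)/def2-SVP in the gas phase for the hydrogen member, 20.5 kcal/mol, and that for the methyl member, 19.9 kcal/mol, are about the same.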